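In `Cl[C:6]1=[CH:3]C[CH:7]=[CH:2]1` a five-membered ring holds two conjugated double bonds; C6 bears a chlorine atom, while C3, C2 and C7 each bear a hydrogen, and a methylene group links C3 to C7. In `N#C/[CH:5]=[CH:4]/Cl` the double bond C5-C4 carries a cyano group on C5 and a chlorine atom on C4, on opposite sides. The product `N#C[C@@H:5]1[C@@H:3]2C[C@@H:7]([CH:2]=[C:6]2Cl)[C@H:4]1Cl` has C3 joined to C5 and C7 joined to C4. Two bonds form: C3-C5 is a new bond and C7-C4 is a new bond. C3-C6 drops to a single bond, C2-C7 drops to a single bond, C5-C4 drops to a single bond, and C6-C2 rises to a double bond. The reacting atoms form a ring of six atoms at the transition state, whose shape is exo. How high does this saddle point lie, and from which starting point is the height taken? A convention comes before any number: what follows is electronic energy at ωB97M-V/def2-TZVP on geometries from B3LYP-D3(BJ)/def2-SVP in the gas phase wherever nothing else is named, with each barrier counted from the separated molecules. For the climb the calculation gives a barrier in electronic energy above the separated molecules at ωB97M-V/def2-TZVP//B3LYP-D3(BJ)/def2-SVP in the gas phase that comes to 15.8 kcal/mol. Is there a second starting point for the count? The same saddle point also has a barrier in electronic energy above the complex of the two partners at ωB97M-V/def2-TZVP//B3LYP-D3(BJ)/def2-SVP in the gas phase that comes to 21.4 kcal/mol. How far apart do the two zeros lie at the level of the geometries? There, counted from the complex of the two partners the barrier in electronic energy at B3LYP-D3(BJ)/def2-SVP in the gas phase is 8.0 kcal/mol higher than counted from the separated molecules. One caution: in a basis of this size each partner borrows the other's basis functions once the two are close, which lowers the complex and the transition state by a few kcal/mol against the separated molecules (basis-set superposition). What do other levels make of the same geometries? Side by side, on the geometries optimised at B3LYP-D3(BJ)/def2-SVP, the saddle point's and those of the minima on both sides, the barrier in electronic energy above the separated molecules in the gas phase comes to 10.3 kcal/mol at B3LYP-D3(BJ)/def2-SVP, 12.7 kcal/mol at M06-2X/6-311+G(d,p), 7.9 kcal/mol at PBE0-D3(BJ)/def2-SVP, 11.0 kcal/mol at PBE0-D3(BJ)/def2-TZVP and 15.8 kcal/mol at ωB97M-V/def2-TZVP. Against the geometry's own level, going from B3LYP-D3(BJ)/def2-SVP to M06-2X/6-311+G(d,p)//B3LYP-D3(BJ)/def2-SVP, in electronic energy in the gas phase, raises the barrier, counted from the separated molecules, by 2.4 kcal/mol. In the other direction, going from B3LYP-D3(BJ)/def2-SVP to PBE0-D3(BJ)/def2-SVP//B3LYP-D3(BJ)/def2-SVP, in electronic energy in the gas phase, lowers the barrier, counted from the separated molecules, by 2.4 kcal/mol. With the triple-zeta basis, going from B3LYP-D3(BJ)/def2-SVP to PBE0-D3(BJ)/def2-TZVP//B3LYP-D3(BJ)/def2-SVP, in electronic energy in the gas phase, moves the barrier, counted from the separated molecules, by 0.8 kcal/mol, which counts as about the same. What does a continuum around the molecules do to the barrier? For acetonitrile, going from the gas phase to a conductor-like polarizable continuum model of acetonitrile at B3LYP-D3(BJ)/def2-SVP, in electronic energy, moves the barrier, counted from the separated molecules, by 0.3 kcal/mol, which counts as about the same, and going from the gas phase to the SMD (solvation model based on density) continuum model of acetonitrile at B3LYP-D3(BJ)/def2-SVP, in electronic energy, moves the barrier, counted from the separated molecules, by 0.5 kcal/mol, which counts as about the same. For toluene, going from the gas phase to a conductor-like polarizable continuum model of toluene at B3LYP-D3(BJ)/def2-SVP, in electronic energy, moves the barrier, counted from the separated molecules, by 0.1 kcal/mol, which counts as about the same, and going from the gas phase to the SMD (solvation model based on density) continuum model of toluene at B3LYP-D3(BJ)/def2-SVP, in electronic energy, moves the barrier, counted from the separated molecules, by 1.0 kcal/mol, which counts as about the same.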